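`[H]/N=[CH:5]/[C:1](=C)/[N:6]=[N:4]/N`

Two bonds define this rearrangement: C5-N4 forms and C1-C5 breaks. In the reactant `[H]/N=[CH:5]/[C:1](=C)/[N:6]=[N:4]/N`, the imine carbon C5 is attached to C1, which also carries a terminal methylene group and the nitrogen N6. N6 is doubly bonded to N4, and N4 bears an amino group. In the product `[H]/N=[CH:5]/[N:4](N)[N:6]=[C:1]=C`, C5 sits on N4, so the imine unit has moved from the carbon end of the C1, N6, N4 chain to its nitrogen end. The drawn structures show two accompanying adjustments. C1-N6 rises to a double bond, which leaves C1 doubly bonded on both sides. N6-N4 drops to a single bond. The whole change is written as `[H]/N=[CH:5]/[C:1](=C)/[N:6]=[N:4]/N>>[H]/N=[CH:5]/[N:4](N)[N:6]=[C:1]=C`.

The migrating carbon travels between two atoms that are separated only by N6. The reacting atoms C5, C1, N6 and N4 therefore form a ring of four atoms at the transition state.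

The drawing leaves several questions open. How high is the barrier for a shift through a ring of this size? Where along the path does the transition state lie? How far has each of the two bonds changed when the top is reached? Does the path pass through any intermediate stage?

Some conventions are needed for what comes next. Throughout, by bond order is meant the Wiberg bond order in the IAO basis. Likewise, energies are given in electronic energy at B3LYP-D3(BJ)/def2-SVP in the gas phase, unless something else is named, and a barrier is counted from the minimum at the reactant end of the path. On the overall form of the profile, the path has a single stage.

The path can now be followed from the reactant end, with attention on the distance between C5 and its destination N4 and on the bond that still ties C5 to C1. In the calculation, at 24% of the stretch of the path in which the bonds change the electronic energy at B3LYP-D3(BJ)/def2-SVP in the gas phase is 34.8 kcal/mol above the minimum at the reactant end of the path, with C5-N4 at 2.08 Å (bond order 0.12), C1-C5 at 1.55 Å (0.95).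

The next place to inspect is the top of the profile, where the same two contacts are read again, along with the energy. There, at 72% of that stretch the energy is 67.7 kcal/mol, with C5-N4 at 1.51 Å (bond order 0.81), C1-C5 at 1.87 Å (0.54). This point is the saddle point itself: the transition state comes at 72% of the stretch of the path in which the bonds change. As a description of its character, judged by how far the bond changes have come, the transition state is late.

What is the relative progress of the two bonds at that geometry? According to the computed bond orders, at the transition state, C5-N4 is further along than C1-C5. Each bond also has a midpoint of its own on the path. For the new bond, C5-N4 is half changed at 57% of the stretch of the path in which the bonds change. For the bond that is given up, C1-C5 is half changed at 72% of that stretch.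

There remains the height of the climb, which decides what this four-membered route costs. The path's own profile yields a barrier of 67.7 kcal/mol in electronic energy above the minimum at the reactant end of the path at B3LYP-D3(BJ)/def2-SVP in the gas phase. A single-point evaluation on the same geometries returns a barrier of 70.1 kcal/mol in electronic energy above the minimum at the reactant end of the path at ωB97M-V/def2-TZVP//B3LYP-D3(BJ)/def2-SVP in the gas phase.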